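`C[C:5](=[O:2])[C@H:7](c1ccccn1)[SiH3:3]`

Study notes, starting from the drawing. C7 carries a silyl group with three hydrogens on silicon, a pyridine ring joined through the carbon next to the ring nitrogen, and one hydrogen. Its neighbour C5 is a carbonyl carbon that bears a methyl group and the doubly bound O2.

The reaction as drawn: `C[C:5](=[O:2])[C@H:7](c1ccccn1)[SiH3:3]>>C/[C:5]([O:2][SiH3:3])=[CH:7]\c1ccccn1`.

The step drawn here, read from left to right, is a 1,3-shift of a silyl group from carbon to oxygen.

Si3-O2 forms and Si3-C7 breaks. C7-C5 rises to a double bond and C5-O2 drops to a single bond.

The forecaster pictured silicon bound to both C7 and O2 at the transition state. It pictured carbanion character building at C7. It reasoned that the pyridine ring on C7 would spread that charge and lower the barrier. It thought that silicon with only hydrogens on it would expand its coordination readily. It expected the reorganization and the breaking of the silicon-carbon bond to push the barrier back up. For the energy balance, the forecaster reasoned that the silicon-oxygen bond would outweigh what the carbonyl is worth against the alkene. It thought that conjugation of the new double bond with the pyridine ring would add to this, so the step should run downhill.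

Convention for these notes: unless something else is named, an energy here is an electronic energy at ωB97M-V/def2-TZVP on geometries from B3LYP-D3(BJ)/def2-SVP in the gas phase and a barrier is counted from the reactant at its lowest located minimum.

Now the climb itself. The calculation gives a 23.4 kcal/mol barrier in electronic energy above the reactant at its lowest located minimum at ωB97M-V/def2-TZVP//B3LYP-D3(BJ)/def2-SVP in the gas phase. The blind forecast of 30.0 kcal/mol for the barrier in electronic energy above the reactant at its lowest located minimum at ωB97M-V/def2-TZVP//B3LYP-D3(BJ)/def2-SVP in the gas phase came out 6.6 kcal/mol too high.

Next, the kinds of energy. With zero-point energy included, the saddle point stands at a 22.8 kcal/mol barrier in electronic energy with zero-point energy above the reactant at its lowest located minimum at ωB97M-V/def2-TZVP//B3LYP-D3(BJ)/def2-SVP in the gas phase.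

The enthalpy of activation is the heat content of the transition state minus that of the reactant: electronic energy, zero-point energy, thermal motion and the pressure-volume term.

That count comes out as a 22.4 kcal/mol barrier in enthalpy above the reactant at its lowest located minimum at ωB97M-V/def2-TZVP//B3LYP-D3(BJ)/def2-SVP in the gas phase. Harmonic free energy brings a 23.4 kcal/mol barrier in free energy (harmonic, 1 atm) above the reactant at its lowest located minimum at ωB97M-V/def2-TZVP//B3LYP-D3(BJ)/def2-SVP in the gas phase. Treating the low modes after Grimme brings a 23.1 kcal/mol barrier in free energy (low modes after Grimme, 1 atm) above the reactant at its lowest located minimum at ωB97M-V/def2-TZVP//B3LYP-D3(BJ)/def2-SVP in the gas phase. For the other standard state, the two treatments show a 23.4 kcal/mol barrier in free energy (harmonic, 1 M) above the reactant at its lowest located minimum at ωB97M-V/def2-TZVP//B3LYP-D3(BJ)/def2-SVP in the gas phase and a 23.1 kcal/mol barrier in free energy (low modes after Grimme, 1 M) above the reactant at its lowest located minimum at ωB97M-V/def2-TZVP//B3LYP-D3(BJ)/def2-SVP in the gas phase.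

So far every count started from the reactant at its lowest located minimum. The path has a starting point of its own at the reactant end. Counted from there, the saddle point stands at a 22.5 kcal/mol barrier in electronic energy above the minimum at the reactant end of the path at ωB97M-V/def2-TZVP//B3LYP-D3(BJ)/def2-SVP in the gas phase.

Now where the step leads. The path has a reaction energy that comes to -9.8 kcal/mol in electronic energy between the minima at the two ends of the path at ωB97M-V/def2-TZVP//B3LYP-D3(BJ)/def2-SVP in the gas phase. It also has a reaction energy that comes to -10.0 kcal/mol in electronic energy between the minima at the two ends of the path at B3LYP-D3(BJ)/def2-SVP in the gas phase. The step shows a reaction energy that comes to -8.8 kcal/mol in electronic energy between the reactant and the product, each at its lowest located minimum at ωB97M-V/def2-TZVP//B3LYP-D3(BJ)/def2-SVP in the gas phase. The blind forecast of -14.0 kcal/mol for the reaction energy in electronic energy between the reactant and the product, each at its lowest located minimum at ωB97M-V/def2-TZVP//B3LYP-D3(BJ)/def2-SVP in the gas phase came out 5.2 kcal/mol too low.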